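`CC[N+:7](=[CH2:8])[O-:3].C/[CH:9]=[CH:5]/C(F)(F)F`

What does exchanging the group on C5, trifluoromethyl for methoxy, do to the barrier and the transition state of this nitrone cycloaddition? The trifluoromethyl member is drawn as `CC[N+:7](=[CH2:8])[O-:3].C/[CH:9]=[CH:5]/C(F)(F)F>>CC[N:7]1[CH2:8][C@H:5](C(F)(F)F)[C@@H:9](C)[O:3]1`. In the nitrone `CC[N+:7](=[CH2:8])[O-:3]`, N7 carries an ethyl group and the positive formal charge, O3 carries the negative one, and C8 is an unsubstituted methylene end. In the alkene `C/[CH:9]=[CH:5]/C(F)(F)F`, C9 bears a methyl group and C5 bears the trifluoromethyl group. In `CO/[CH:5]=[CH:9]/C`, C5 bears a methoxy group instead. C8-C5 and O3-C9 form in the same step, closing a ring of five atoms. The one change therefore sits directly on an atom that gains a bond.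

The trifluoromethyl group should make the alkene electron-poor, with the nitrone acting as the electron donor. The forecaster expected the accepting orbital to be largest on C9, where O3 goes. The forecaster reasoned that a lowered accepting orbital should narrow the orbital gap and give a low barrier. The electron-rich methoxy alkene should prefer the reverse pairing, and forcing C8 onto C5 would fight its polarization. The orbital match between two electron-rich partners would be poorer. The forecaster therefore expected the methoxy barrier to sit above the trifluoromethyl one and guessed a size for the gap.

The level is ωB97M-V/def2-TZVP//B3LYP-D3(BJ)/def2-SVP in the gas phase, the energies are given in electronic energy and a barrier is counted from the separated molecules, unless something else is named. The members are compared by their endo transition states, and the exo ones are left out. Endo and exo go by the alkene's methyl group here, and not by its trifluoromethyl or ether group. The blind forecast that the trifluoromethyl member would have the lower barrier holds: the barrier in electronic energy above the separated molecules at ωB97M-V/def2-TZVP//B3LYP-D3(BJ)/def2-SVP in the gas phase for the methoxy member, 20.6 kcal/mol, is higher than that for the trifluoromethyl member, 11.1 kcal/mol. As to the size of the gap, the blind forecast of 3.0 kcal/mol for the gap by which the trifluoromethyl member would lie below the other, both barriers taken in electronic energy above the separated molecules at ωB97M-V/def2-TZVP//B3LYP-D3(BJ)/def2-SVP in the gas phase, came out 6.5 kcal/mol too small. In the calculation, the barrier in electronic energy above the separated molecules at ωB97M-V/def2-TZVP//B3LYP-D3(BJ)/def2-SVP in the gas phase of the trifluoromethyl member lies 9.5 kcal/mol below that of the methoxy member.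

The bond to ask about next is C8-C5, at the atom that bears the changed group. In the optimised structures, C8-C5 at the transition state of the trifluoromethyl member, 2.23 Å, is longer than that bond at the transition state of the methoxy member, 2.12 Å. Turning to the other new bond, the two members are about the same in the O3-C9 distance and the charge on O3, all at the transition state. Charges are IAO charges and bond orders are Wiberg bond orders in the IAO basis, at B3LYP-D3(BJ)/def2-SVP. How far the bonds have come is the next question. At the transition state of the trifluoromethyl member, O3-C9 and C8-C5 are about equally far along. The transition state of the trifluoromethyl member is early, and the transition state of the methoxy member is central.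

The step ends in the rings `CCN1C[C@H](C(F)(F)F)[C@@H](C)O1` and `CCN1C[C@H](OC)[C@@H](C)O1`. The reaction energy in electronic energy between the separate, relaxed molecules of the two sides at ωB97M-V/def2-TZVP//B3LYP-D3(BJ)/def2-SVP in the gas phase for the methoxy member, -33.2 kcal/mol, is higher than that for the trifluoromethyl member, -35.8 kcal/mol.

The computed charges on the two alkene carbons come next. The charge on C5 at the transition state of the methoxy member, 0.02 e, is more positive than that at the transition state of the trifluoromethyl member, -0.26 e. The charge on C9 at the transition state of the methoxy member, -0.10 e, is more negative than that at the transition state of the trifluoromethyl member, -0.03 e. Does the charge on C9 at the transition state go along with the barrier here?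

In this pair the lower barrier in electronic energy above the separated molecules at ωB97M-V/def2-TZVP//B3LYP-D3(BJ)/def2-SVP in the gas phase goes with the less negative charge on C9 at the transition state.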